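`[H]/[N:13]=[C:15](\[C:2]#N)[C:12](N)=[C:7](N)N>>N#[C:2][C:7](N)(N)[C:12](N)=[C:15]=[NH:13]` is the first reaction. `C([CH:14]=[O:11])[C:6](=[O:8])[CH3:1]>>C1[C@H:14]([OH:11])[O:8][C:6]1=[CH2:1]` is the second reaction. Which has the higher barrier in electronic energy, the cyano shift along the amino-bearing chain or the hydrogen transfer that closes a ring in the keto aldehyde, and is the order the same in free energy?

I take the first reaction. I read the reactant from the left. N13 is an imine nitrogen. It carries one hydrogen and is double-bonded to C15. C15 holds two further groups. One is the cyano group, attached through its carbon C2. The other is C12. C12 bears an amino group and is double-bonded to C7. C7 bears two amino groups. The skeleton is a chain of N13, C15, C12 and C7, with two double bonds and one single bond between them.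

Now the product. The cyano carbon C2 sits on C7. C15-C2 breaks. C7-C2 forms. I commit: the cyano group travels from one end of the carbon chain to the other, and its triple bond is drawn the same on both sides. C7 has four single bonds in the product: to C2, to C12 and to its two amino groups. C12-C7 drops to a single bond. C12-C15 rises to a double bond. C15 is left with two neighbours, C12 and N13, and is drawn with a double bond to each. N13 keeps its hydrogen. One bond forms and one breaks. At the transition state four of the five named atoms form a ring: C2, C7, C12 and C15. N13 stands outside it.

I turn to the second reaction. The reactant is a chain of four carbons with two carbonyl groups. C6 is the ketone carbon, double-bonded to O8. On one side it carries the methyl carbon C1, and H1 is one of the three hydrogens there. On the other side comes an unlabelled methylene group, then the aldehyde carbon C14 with its oxygen O11.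

Now its product. The former H1 sits on O11. C1-H1 breaks. O11-H1 forms. O8-C14 forms. Two bonds form and one breaks. C14-O11 drops to a single bond, and O11 ends as a hydroxyl oxygen. C6-O8 drops to a single bond, and O8 ends as an ether oxygen. C1-C6 rises to a double bond, and C1 ends as a methylene end. The product holds a ring of four atoms, one oxygen and three carbons. At the transition state the reacting atoms form a ring of six atoms. I trace it: H1, C1, C6, O8, C14, O11, and round to H1 again.

I set the two side by side. Each starts from an open chain with two double bonds. Each shifts one group from one atom to another inside the same molecule. Each redraws its double bonds. Each keeps every atom it started with. The differences are plain too. The travelling group is a cyano group in the one and a single hydrogen atom in the other. The heteroatoms are all nitrogen in the one, all oxygen in the other. The first reaction ends as an open chain; the second reaction ends as a ring. The first product has two double bonds meeting at one carbon. The second product has a new stereocentre at the carbon that carries the hydroxyl group.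

I check the atoms at the ends of the changing bonds: one or more of the bonds that form or break in the second reaction end at a hydrogen atom, in the first reaction none does; both start from one molecule and end as one.

Each barrier is counted from the minimum at the reactant end of the path; all stand at ωB97M-V/def2-TZVP on geometries from B3LYP-D3(BJ)/def2-SVP in the gas phase. Zero-point and thermal terms come from a frequency calculation at B3LYP-D3(BJ)/def2-SVP, at 298.15 K. For the first reaction, in kcal/mol: 63.3 in electronic energy, 60.1 with zero-point energy, 60.8 as an enthalpy, 59.2 as a free energy (harmonic, 1 atm), 59.4 as a free energy (low modes after Grimme, 1 M). The barrier of the second reaction, kind by kind, in kcal/mol: 62.1 (electronic energy), 61.5 (with zero-point energy), 60.4 (enthalpy), 63.5 (free energy, harmonic, 1 atm), 63.0 (free energy, low modes after Grimme, 1 M). A move of the standard state from 1 atm to 1 M changes neither free-energy barrier: one species goes in and one saddle point comes out in each reaction. Apart from the standard state, the last step moves the first reaction's barrier by about +0.2 and the second's by about -0.4 kcal/mol: the low modes' treatment after Grimme.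

For the cyano shift and the hydrogen transfer, zero-point energy shifts the first reaction's barrier by -3.2 and the second reaction's by -0.6 kcal/mol; 2.6 kcal/mol lies between the two steps, and the lower one is the first reaction's. Off the drawings I count seven bonds to hydrogen in the imine and six in the keto aldehyde; the first reaction has seven modes above 2,500 cm-1 in the reactant and seven at the saddle point; the second has six and five; in both the first count equals the number of bonds to hydrogen atoms. C1-H1 is the bond to hydrogen that breaks, and the modes above 2,500 cm-1 move the first reaction's barrier by +0.4 and the second's by -3.7 kcal/mol: the second reaction's part is the lower by 4.1 kcal/mol; all other modes together move the first's by -3.6 and the second's by +3.1 kcal/mol. Here a hydrogen transfer stands beside a cyano shift: against the run of pairs of this kind, of which 79 in 100 show it, the reaction with a hydrogen among the atoms whose bonds form or break does not have the lower zero-point step. The cyano shift has a family of its own: among the 2,894 reactions from one molecule with no hydrogen among the atoms whose bonds form or break, whose changing bonds close a ring of four, the zero-point step has a median of -1.9 and its first and last tenth at -3.3 and -0.8 kcal/mol: the first reaction's, -3.2 kcal/mol, lies between these two tenths. Likewise for the move of H1 from C1 to O11: the second reaction's zero-point step, -0.6 kcal/mol, lies above the last tenth of the 345 reactions from one molecule, where a hydrogen goes from carbon to oxygen: median -4.1, first and last tenth -5.2 and -2.9 kcal/mol. Back to my question on the cyano shift and the ring closure: the first reaction's barrier is the higher by 1.2 kcal/mol in electronic energy and the lower by 3.6 kcal/mol in free energy (low modes after Grimme, 1 M): the two have changed places.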